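The bonds at stake in `COc1ccc(C[C:8]#[CH:2])cc1.C[S:3][OH:5]>>COc1ccc(C/[CH:8]=[CH:2]/[S@:3](C)=[O:5])cc1` are these: C8-H5 and C2-S3 form, and O5-H5 breaks. H5 leaves O5 for C8, and S3 attaches to C2, the terminal carbon of the triple bond. C8 and C2 are joined by a triple bond in the reactant and by a double bond in the product. Sulfur and oxygen stay joined throughout, with S3-O5 going from a single to a double bond, and the methyl group stays on sulfur.

As drawn, from left to right, this step is a syn addition of a sulfenic acid to an alkyne over five centres, giving the vinyl sulfoxide.

How high is the saddle point of this step? A convention has to come before any answer. Energies are given in electronic energy at ωB97M-V/def2-TZVP//B3LYP-D3(BJ)/def2-SVP in the gas phase and a barrier is counted from the separated molecules, unless something else is named. Under this convention, the step faces a barrier that comes to 16.2 kcal/mol in electronic energy above the separated molecules at ωB97M-V/def2-TZVP//B3LYP-D3(BJ)/def2-SVP in the gas phase.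

What becomes of that number in other kinds of energy? Start from the bare electronic energy and take the vibrations into account. The calculation then has a barrier that comes to 15.1 kcal/mol in electronic energy with zero-point energy above the separated molecules at ωB97M-V/def2-TZVP//B3LYP-D3(BJ)/def2-SVP in the gas phase. Enthalpy comes next, with a barrier that comes to 14.4 kcal/mol in enthalpy above the separated molecules at ωB97M-V/def2-TZVP//B3LYP-D3(BJ)/def2-SVP in the gas phase. Free energy brings a barrier that comes to 27.5 kcal/mol in free energy (harmonic, 1 atm) above the separated molecules at ωB97M-V/def2-TZVP//B3LYP-D3(BJ)/def2-SVP in the gas phase. With the low modes handled apart, the same saddle point has a barrier that comes to 28.3 kcal/mol in free energy (low modes after Grimme, 1 atm) above the separated molecules at ωB97M-V/def2-TZVP//B3LYP-D3(BJ)/def2-SVP in the gas phase.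

Which reference state goes with a free energy? The standard state of a free energy for dissolved molecules is the fixed reference concentration at which each species is taken, in place of a fixed reference pressure. With that molar reference, the harmonic treatment gives a barrier that comes to 25.6 kcal/mol in free energy (harmonic, 1 M) above the separated molecules at ωB97M-V/def2-TZVP//B3LYP-D3(BJ)/def2-SVP in the gas phase. The treatment of low modes gives a barrier that comes to 26.4 kcal/mol in free energy (low modes after Grimme, 1 M) above the separated molecules at ωB97M-V/def2-TZVP//B3LYP-D3(BJ)/def2-SVP in the gas phase.

What does this ladder look like at the level that produced the geometries? Going from electronic energy to electronic energy with zero-point energy at B3LYP-D3(BJ)/def2-SVP in the gas phase lowers the barrier, counted from the separated molecules, by 1.1 kcal/mol. Going from electronic energy to enthalpy at B3LYP-D3(BJ)/def2-SVP in the gas phase lowers the barrier, counted from the separated molecules, by 1.8 kcal/mol. Going from electronic energy to free energy (harmonic, 1 M) at B3LYP-D3(BJ)/def2-SVP in the gas phase raises the barrier, counted from the separated molecules, by 9.4 kcal/mol.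

Now keep to electronic energy and change the method. Keeping the structures of the saddle point and of the minima on both sides as B3LYP-D3(BJ)/def2-SVP gave them, the barrier in electronic energy above the separated molecules in the gas phase is 9.4 kcal/mol at B3LYP-D3(BJ)/def2-SVP, 16.0 kcal/mol at B3LYP/6-31G(d), 12.0 kcal/mol at B3LYP-D3(BJ)/def2-TZVP, 15.5 kcal/mol at M06-2X/6-31G(d) and 16.2 kcal/mol at ωB97M-V/def2-TZVP.

How far does each method stand from the level that produced the geometries? From B3LYP-D3(BJ)/def2-SVP to B3LYP/6-31G(d)//B3LYP-D3(BJ)/def2-SVP the barrier, counted from the separated molecules, rises by 6.6 kcal/mol; both barriers are in electronic energy in the gas phase. In the second comparison, from B3LYP-D3(BJ)/def2-SVP to B3LYP-D3(BJ)/def2-TZVP//B3LYP-D3(BJ)/def2-SVP the barrier, counted from the separated molecules, rises by 2.6 kcal/mol; both barriers are in electronic energy in the gas phase. In the third, from B3LYP-D3(BJ)/def2-SVP to M06-2X/6-31G(d)//B3LYP-D3(BJ)/def2-SVP the barrier, counted from the separated molecules, rises by 6.1 kcal/mol; both barriers are in electronic energy in the gas phase.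

What does a surrounding continuum do to the saddle point? Here the reference is again the level of the geometries. The barrier, counted from the separated molecules, rises by 3.1 kcal/mol on the way from the gas phase into a conductor-like polarizable continuum model of acetonitrile, at B3LYP-D3(BJ)/def2-SVP, in electronic energy. With the second model of that solvent, the barrier, counted from the separated molecules, rises by 3.0 kcal/mol on the way from the gas phase into the SMD (solvation model based on density) continuum model of acetonitrile, at B3LYP-D3(BJ)/def2-SVP, in electronic energy. Turning to the other solvent, the barrier, counted from the separated molecules, rises by 1.8 kcal/mol on the way from the gas phase into a conductor-like polarizable continuum model of toluene, at B3LYP-D3(BJ)/def2-SVP, in electronic energy. In its second model, the barrier, counted from the separated molecules, rises by 1.6 kcal/mol on the way from the gas phase into the SMD (solvation model based on density) continuum model of toluene, at B3LYP-D3(BJ)/def2-SVP, in electronic energy.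

Where does the step lead?

The step has a reaction energy that comes to -22.7 kcal/mol in electronic energy between the minima at the two ends of the path at ωB97M-V/def2-TZVP//B3LYP-D3(BJ)/def2-SVP in the gas phase.

The path has a reaction energy that comes to -14.7 kcal/mol in electronic energy between the minima at the two ends of the path at B3LYP-D3(BJ)/def2-SVP in the gas phase.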